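`O=[c:6]1[o:3][c:7](-c2ccc(-c3ccccc3)s2)[n:5][s:4]1`

Notes to self on this ring. C7 carries a thiophene ring, which in turn carries a phenyl group, and C7 has O3 and N5 as its neighbours in a five-membered ring. C6 is the carbonyl carbon, with O3 on one side and S4 on the other, and S4 closes the ring through N5.

As drawn: `O=[c:6]1[o:3][c:7](-c2ccc(-c3ccccc3)s2)[n:5][s:4]1>>O=[C:6]=[O:3].c1ccc(-c2ccc([C:7]#[N+:5][S-:4])s2)cc1`.

The step drawn here, read from left to right, is a loss of carbon dioxide from a 1,3,4-oxathiazol-2-one to a nitrile sulfide.

Two ring bonds break, C7-O3 and S4-C6. C6 keeps O3 and its carbonyl oxygen, and C6-O3 rises to a double bond in carbon dioxide. C7, N5 and S4 stay joined, with the thiophene ring still on C7, and the drawing puts a triple bond on C7-N5, a plus charge on N5 and a minus charge on S4.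

The forecaster reasoned that S4-C6 would be long and soft and would cost least to break. It thought C7-O3 the stiffer bond, given some ester-like conjugation into the ring. S4-C6 should therefore stretch first, and C7-O3 should follow. The forecaster pictured C6 straightening toward carbon dioxide as S4-C6 let go. The forecaster expected both bonds to cleave through a single transition state, in one stage. The forecaster judged the nitrile sulfide a high-energy dipole, so the transition state should sit late. The forecaster judged the height of the barrier from two ring bonds breaking at once. The forecaster thought the thiophene group on C7 would stabilise the nitrile sulfide fragment and would lower the barrier somewhat.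

Now the path, read from the reactant end toward the product end. For the energies, unless something else is named, an energy here is an electronic energy at B3LYP-D3(BJ)/def2-SVP in the gas phase, and a barrier is counted from the minimum at the reactant end of the path. For the bonds, the bond orders are of Wiberg's kind, in the IAO basis.

Where does the transition state lie? The transition state lies at 49% of the stretch of the path in which the bonds change.

For C7-O3 and S4-C6, at 50% of the stretch of the path in which the bonds change the electronic energy at B3LYP-D3(BJ)/def2-SVP in the gas phase is 33.7 kcal/mol above the minimum at the reactant end of the path, with C7-O3 at 2.06 Å (bond order 0.25), S4-C6 at 2.20 Å (0.51).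

Which ring bond changes sooner along the path? The blind forecast that S4-C6 would change before C7-O3 along the path does not hold: along the path C7-O3 changes before S4-C6. In the calculation, C7-O3 reaches half of its change at 33% of the stretch of the path in which the bonds change, while S4-C6 reaches half of its change at 49% of that stretch.

How many stages does the path take? The blind forecast that the path would run in one stage holds: along the path the bonds change in one stage.

On the position of the transition state, the blind forecast that the transition state would be late holds: judged by how far the bond changes have come at the transition state, 62% on average (under 40% early, over 60% late), the transition state is late; the per cent of the stretch says where it lies on the way, which is another measure.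

How high is the climb? The calculation gives a barrier of 41.8 kcal/mol in electronic energy above the minimum at the reactant end of the path at ωB97M-V/def2-TZVP//B3LYP-D3(BJ)/def2-SVP in the gas phase. The path's own energies give a barrier of 33.7 kcal/mol in electronic energy above the minimum at the reactant end of the path at B3LYP-D3(BJ)/def2-SVP in the gas phase. The blind forecast of 34.0 kcal/mol for the barrier in electronic energy above the minimum at the reactant end of the path at B3LYP-D3(BJ)/def2-SVP in the gas phase came out 0.3 kcal/mol too high, which counts as a hit.

Once more for C7-O3 and S4-C6, at 97% of the stretch of the path in which the bonds change the electronic energy at B3LYP-D3(BJ)/def2-SVP in the gas phase is 19.7 kcal/mol above the minimum at the reactant end of the path, with C7-O3 at 2.46 Å (bond order 0.02), S4-C6 at 2.68 Å (0.11).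

The point at 97% of that stretch is not the path's end: its energy stands 12.0 kcal/mol above the minimum at the product end of the path. The step has a reaction energy in electronic energy between the minima at the two ends of the path at B3LYP-D3(BJ)/def2-SVP in the gas phase that comes to 7.7 kcal/mol. On the same geometries the more reliable ωB97M-V/def2-TZVP gives this step a reaction energy of +17.8 kcal/mol.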